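Note to self: read the drawing before anything else. The reactant `C[Si](C)(C)O/[C:7](=[CH:3]/[O:4][C:8](C)=O)[C:5](C)=[O:1]` has an acetyl group on O4, and O4 sits on C3, a carbon that carries one hydrogen and a double bond to C7. C7 bears the oxygen of a trimethylsilyl ether and also C5, a ketone carbon with a methyl group and a double bond to O1. The product as drawn is `C[Si](C)(C)O/[C:7]([CH:3]=[O:4])=[C:5](\C)[O:1][C:8](C)=O`. The step drawn here, read from left to right, is a 1,5-shift of an acyl group between the two oxygens of an enol ester of a 1,3-dicarbonyl compound.

The acetyl carbon is C8, and it carries a methyl group and a double bond to its own oxygen, both present on each side of the arrow. In the reactant C8 is bound to O4, which makes O4 an ester oxygen, while O1 is a carbonyl oxygen with C5 as its one neighbour. The chain joining the two oxygens runs O4, C3, C7, C5, O1: five atoms, and with C8 they are all the atoms that take part in the bond changes.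

One bond breaks and one forms: O4-C8 breaks, and O1-C8 forms. Along the chain, four bonds change their order as drawn. O1-C5 drops to a single bond, C5-C7 rises to a double bond, C7-C3 drops to a single bond, and C3-O4 rises to a double bond.

New in the product are an aldehyde group at C3, which still bears its hydrogen, and an acetyl group on O1, with C5 now an alkene carbon holding that oxygen and the methyl group. The trimethylsilyl ether oxygen stays on C7 throughout, and its bonds are absent from the list of changes. Reactant and product are isomers.

Both barriers count from the reactant at its lowest located minimum, at B3LYP-D3(BJ)/def2-SVP, with geometries and harmonic frequencies of that level, as an ideal gas at 298.15 K and 1 atm; in this class one molecule passes through the saddle point. From electronic to Gibbs free energy a barrier adds three changes: zero-point energy, thermal enthalpy, and entropy times minus the temperature. 18.6 kcal/mol in electronic energy, 20.1 kcal/mol in free energy: a correction of +1.5 kcal/mol. By itself the entropy term is +2.8 kcal/mol: on one molecule's way to the saddle point, translation and nearly all rotation stay as they were. 213 reactions counted for the class: a median correction of +0.7 kcal/mol, four in five between -0.2 kcal/mol and +1.6 kcal/mol; here it lies inside that range. Among these reactions a correction of +0.7 kcal/mol brought the electronic barrier to the one in free energy, within a margin of 0.9 kcal/mol, in at least four cases in five. Here: 18.6 kcal/mol plus 0.7 kcal/mol makes 19.3 kcal/mol, against 20.1 kcal/mol computed: 0.8 kcal/mol apart, inside the margin.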